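Looking at `C=C=C` and `NC=O` on the board, the forecaster thought of a thermal four-centre addition of the carbonyl group to one double bond of the allene. We can read the bookkeeping off the drawing ourselves. The labelled reaction is `C=[C:2]=[CH2:9].N[CH:6]=[O:8]>>C=[C:2]1[C@@H:6](N)[O:8][CH2:9]1`. C6-C2 forms and O8-C9 forms. C9-C2 drops to a single bond, and C6-O8 drops to a single bond. The four reacting atoms make a ring of four at the saddle point, and the product `C=[C:2]1[CH2:9][O:8][C@@H:6]1N` is a four-membered ring with one oxygen in it and a methylene group left outside the ring on C2.

Now the reasoning behind the guesses. The forecaster argued that two electron pairs would overlap poorly in a flat four-atom arrangement, and it reasoned that such an addition should cost a great deal. It thought that the allene would help somewhat, because bending at the central carbon should be cheaper than in a plain alkene. The forecaster held that the remaining methylene group would gain allylic-type conjugation in the transition state. On these two counts the forecaster expected a high barrier, softened a little by the allene. For the geometry, the forecaster reasoned that the amino group would donate into the carbonyl group, so that the carbonyl carbon should be a weaker electrophile and the oxygen a better donor. From that it expected the carbon-carbon contact to be the tighter of the two new bonds and the oxygen-carbon contact to be the wider one. The forecaster pictured a transition state that would be central, with partial bonds expected to stand between contact distance and product values.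

Let us put the saddle point next to that. For the two new bonds the calculation gives 2.53 Å for C6-C2 and 1.57 Å for O8-C9 at the transition state. Before we talk about bond orders, a word on what they are: the charges are IAO charges and the bond orders are of Wiberg's kind, in the IAO basis, at B3LYP-D3(BJ)/def2-SVP on the data set's geometries. With that in hand, the calculation finds a C6-C2 bond order of 0.21 at the transition state and an O8-C9 bond order of 0.73. On how far each has come: C6-C2 has made 22% of its change in bond order, and O8-C9 has made 77% of its change in bond order. For the pair we note that on average the two forming bonds stand at 49% of their change in bond order. The two former double bonds show a C9-C2 bond order of 1.15 and a C6-O8 bond order of 1.31. The charges at the two carbon atoms of the wide contact come out as -0.38 e on C2 and 0.28 e on C6.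

Now we need energies, and the convention for them: the level is B3LYP-D3/TZVP in the gas phase and the energies are given in electronic energy, unless something else is named; a barrier is counted from the separate reactants, each as the data set optimised it on its own. The energies are the RGD1 data set's own, at B3LYP-D3/TZVP; the set assigned the saddle point to this reaction with a trained classifier and reports no path followed from it at a DFT level; bond orders and charges are ours, at B3LYP-D3(BJ)/def2-SVP on the data set's geometries. For the forward direction the calculation gives a barrier of 60.7 kcal/mol in electronic energy at B3LYP-D3/TZVP in the gas phase (above the separate reactants, each as the data set optimised it on its own). Between the two sides it gives a reaction energy of 5.3 kcal/mol in electronic energy at B3LYP-D3/TZVP in the gas phase (between the molecules of the two sides, each as the data set optimised it on its own). For the way back it gives a reverse barrier of 55.4 kcal/mol in electronic energy at B3LYP-D3/TZVP in the gas phase (above the product as the data set optimised it on its own).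

We go through the guesses one at a time. On the carbon-carbon distance: the blind forecast of 2.05 Å for C6-C2 at the transition state came out 0.48 Å too short. On the oxygen-carbon distance: the forecast of 2.30 Å for O8-C9 came out 0.73 Å too long. On where the saddle point stands: the blind forecast that the transition state would be central holds: the saddle point is central. On the height: the blind forecast of 40.0 kcal/mol for the barrier in electronic energy at B3LYP-D3/TZVP in the gas phase (above the separate reactants, each as the data set optimised it on its own) came out 20.7 kcal/mol too low.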